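Bonds to make and break, by label: in `C=[N:4][CH3:7].[H]/[N:8]=[CH:2]/O>>C=[N:4][CH:2](O)[NH:8][CH3:7]`, N4-C2 forms, C7-N8 forms, C7-N4 breaks, and C2-N8 drops to a single bond. Steps of two public data sets, computed anew, with the same pattern of forming, breaking and order-changing bonds between the same elements make up its class.

Here all four of those bonds join a carbon to a nitrogen, and none of the bonds to oxygen or hydrogen changes. The first reactant, `C=[N:4][CH3:7]`, is a small imine. N4 is double-bonded to a methylene carbon and single-bonded to the methyl carbon C7, so it carries two carbon neighbours and no hydrogen. The second reactant, `[H]/[N:8]=[CH:2]/O`, is an imidic acid: C2 bears one hydrogen and a hydroxyl group and is double-bonded to N8, and N8 bears one hydrogen. Both molecules are open chains and neutral as drawn.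

Read as drawn, the step splits C7-N4 and places its two ends on the two atoms of C2-N8: N4 goes to C2, and C7 goes to N8. The methyl group changes nitrogen, from N4 to N8, and keeps its three hydrogens. The methylene end stays double-bonded to N4 on both sides of the arrow, and the hydroxyl group stays on C2. At the saddle point of this step the reacting atoms N4, C2, N8 and C7 form a ring of four atoms. New in `C=[N:4][CH:2](O)[NH:8][CH3:7]`: C2 now bears N4, N8, the hydroxyl group and a hydrogen, all by single bonds; N8 bears C7 and its hydrogen; N4 bears C2 in place of C7.

Electronic energies in the gas phase, barriers from the separated molecules; both levels on geometries from B3LYP-D3(BJ)/def2-SVP. The barrier of this step: 79.2 kcal/mol at B3LYP/def2-SVP; 74.5 kcal/mol at B3LYP-D3(BJ)/def2-SVP; the move, -4.7 kcal/mol. Its class, 106 steps computed alike, has a median of -6.7 kcal/mol for that change, with eight of ten from -8.1 kcal/mol to -5.1 kcal/mol: this step lies over the upper end of that span. A next step of this class computed alike: its barrier at B3LYP/def2-SVP plus the class's median, give or take 1.6 kcal/mol, is what to expect at B3LYP-D3(BJ)/def2-SVP: it held in eight of ten or more of these steps. This step's own sum, 72.5 kcal/mol, misses its barrier at B3LYP-D3(BJ)/def2-SVP by 2.0 kcal/mol: more than the allowance; without the median added the miss is 4.7 kcal/mol; this step is one of the 106 steps counted.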